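Look at what sits on the reacting atoms in `C1CC1[N+:4](=[CH2:8])[O-:2].C[C:6]#[C:9]c1ccc(F)cc1>>C[C:6]1=[C:9](c2ccc(F)cc2)[CH2:8][N:4](C2CC2)[O:2]1`. C8 is a bare methylene end, N4 carries the cyclopropyl ring, and O2 is the formally negative end. Across the triple bond, C6 bears a methyl group and C9 bears the para-fluorophenyl ring. What must change? C8-C9 forms, O2-C6 forms, C6-C9 drops to a double bond, and C8-N4 drops to a single bond. The product holds a five-membered ring.

The step drawn here, read from left to right, is a 1,3-dipolar cycloaddition of a nitrone to an alkyne.

What could you foresee from the drawing alone? The forecaster reasoned that neither partner was strongly polarized, so the barrier should get no push-pull help. It reasoned that the aryl group on C9 would twist partly out of conjugation beside the forming carbon-carbon bond. That should add some cost, and this path should be the less favoured of the two regiochemical ones. The forecaster expected a weak alkyne pi bond and the carbon-nitrogen pi bond to be traded for two sigma bonds, so the reaction energy should come out negative. It expected the internal alkyne to trim the energy released slightly.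

How high is the climb, then? First the terms: the level is ωB97M-V/def2-TZVP//B3LYP-D3(BJ)/def2-SVP in the gas phase, the energies are given in electronic energy and a barrier is counted from the separated molecules, unless something else is named. For this step the calculation gives a 14.9 kcal/mol barrier at ωB97M-V/def2-TZVP//B3LYP-D3(BJ)/def2-SVP in the gas phase, in electronic energy, above the separated molecules. The blind forecast of 18.0 kcal/mol for the barrier in electronic energy above the separated molecules at ωB97M-V/def2-TZVP//B3LYP-D3(BJ)/def2-SVP in the gas phase turned out 3.1 kcal/mol too high.

From where do you count? The two partners also form a complex at the reactant end of the path, and that minimum is a starting point of its own. That zero yields a 21.5 kcal/mol barrier at ωB97M-V/def2-TZVP//B3LYP-D3(BJ)/def2-SVP in the gas phase, in electronic energy, above the complex of the two partners. Now turn to the level that made the geometries, and ask how far apart the two zeros lie. Counted from the complex of the two partners the barrier in electronic energy at B3LYP-D3(BJ)/def2-SVP in the gas phase is 8.7 kcal/mol higher than counted from the separated molecules. Keep basis-set superposition in mind: with a double-zeta basis, partners that sit close use each other's basis functions, so the complex and the saddle point both come out a few kcal/mol too low relative to the separated molecules.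

Next, hold the structures and change the level. One set of structures, the saddle point and the minima on both sides as optimised at B3LYP-D3(BJ)/def2-SVP, gives a barrier in electronic energy above the separated molecules in the gas phase of 10.7 kcal/mol at B3LYP-D3(BJ)/def2-SVP, 13.0 kcal/mol at PBE0-D3(BJ)/def2-TZVP, 15.4 kcal/mol at ωB97X-D/6-311+G(d,p), 17.1 kcal/mol at ωB97X-D/def2-TZVP and 14.9 kcal/mol at ωB97M-V/def2-TZVP. What does each change amount to? In electronic energy in the gas phase, the change from B3LYP-D3(BJ)/def2-SVP to PBE0-D3(BJ)/def2-TZVP//B3LYP-D3(BJ)/def2-SVP raises the barrier, counted from the separated molecules, by 2.3 kcal/mol. Next, in electronic energy in the gas phase, the change from B3LYP-D3(BJ)/def2-SVP to ωB97X-D/6-311+G(d,p)//B3LYP-D3(BJ)/def2-SVP raises the barrier, counted from the separated molecules, by 4.7 kcal/mol. Finally, in electronic energy in the gas phase, the change from B3LYP-D3(BJ)/def2-SVP to ωB97X-D/def2-TZVP//B3LYP-D3(BJ)/def2-SVP raises the barrier, counted from the separated molecules, by 6.4 kcal/mol.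

Last come the continuum media. Going from the gas phase to a conductor-like polarizable continuum model of toluene at B3LYP-D3(BJ)/def2-SVP, in electronic energy, raises the barrier, counted from the separated molecules, by 1.6 kcal/mol, and going from the gas phase to the SMD (solvation model based on density) continuum model of toluene at B3LYP-D3(BJ)/def2-SVP, in electronic energy, raises the barrier, counted from the separated molecules, by 2.2 kcal/mol. For the other solvent, going from the gas phase to a conductor-like polarizable continuum model of acetonitrile at B3LYP-D3(BJ)/def2-SVP, in electronic energy, raises the barrier, counted from the separated molecules, by 3.0 kcal/mol, and going from the gas phase to the SMD (solvation model based on density) continuum model of acetonitrile at B3LYP-D3(BJ)/def2-SVP, in electronic energy, raises the barrier, counted from the separated molecules, by 2.8 kcal/mol.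

Where does the step lead? The step shows a reaction energy of -50.8 kcal/mol at ωB97M-V/def2-TZVP//B3LYP-D3(BJ)/def2-SVP in the gas phase, in electronic energy, between the separate, relaxed molecules of the two sides. The blind forecast of -38.0 kcal/mol for the reaction energy in electronic energy between the separate, relaxed molecules of the two sides at ωB97M-V/def2-TZVP//B3LYP-D3(BJ)/def2-SVP in the gas phase turned out 12.8 kcal/mol too high. It also shows a reaction energy of -40.8 kcal/mol at ωB97M-V/def2-TZVP//B3LYP-D3(BJ)/def2-SVP in the gas phase, in electronic energy, between the minima at the two ends of the path. It ends on a reaction energy of -37.3 kcal/mol at B3LYP-D3(BJ)/def2-SVP in the gas phase, in electronic energy, between the minima at the two ends of the path.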